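The bonds to be made and broken, by atom label, are read from `COc1cccc(-c2ccc[n:5][c:3]2[N:6]=[N+:9]=[N-:4])c1>>COc1cccc(-c2ccc[n:5]3[c:3]2[n:6][n:9][n:4]3)c1`: N5-N4 has to be made, and no bond has to be broken.

The step drawn here, read from left to right, is an azide-tetrazole ring closure.

The reactant is built on a pyridine ring, a six-membered ring of five carbons and one nitrogen. The ring nitrogen N5 has two neighbours, both ring carbons, and one of them is C3. The other carries a hydrogen. C3 bears the azide group, a chain of three nitrogens attached through N6. The middle atom of that chain, N9, carries a formal positive charge, and the terminal atom, N4, carries a formal negative charge. The second ring neighbour of C3 bears a phenyl ring, and this phenyl ring has a methoxy group in the meta position to the bond joining the two rings.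

The product is an isomer of the reactant and is drawn with no formal charges. It is a fused bicycle: a five-membered ring of four nitrogens and one carbon shares an edge with the six-membered ring. The new ring contains C3, N6, N9, N4 and N5, and N5-N4 closes it. N5 has three neighbours in the product, one of them N4, and belongs to both rings, as does C3. N4, the end of a chain in the reactant, is bonded to two nitrogens, N9 and N5. C3-N6 is drawn as a single bond in the reactant and as a ring bond in the product. N9-N4 is drawn as a double bond in the reactant and as a ring bond in the product.

Electronic energies in the gas phase are used throughout; one set of geometries, optimised at B3LYP-D3(BJ)/def2-SVP, serves both levels; a reaction energy is the difference between the reactant and the product, each at its lowest located minimum. This step's reaction energy is -2.4 kcal/mol at B3LYP-D3(BJ)/def2-SVP and -6.6 kcal/mol at ωB97M-V/def2-TZVP: a shift of -4.2 kcal/mol. Over 401 counted steps of this class, the shift has its median at -5.7 kcal/mol; -6.2 kcal/mol to -5.1 kcal/mol holds eight of ten; this step is among those counted and lies over that span. Given a further step of the class, its reaction energy at B3LYP-D3(BJ)/def2-SVP less 5.7 kcal/mol stands for the one at ωB97M-V/def2-TZVP, give or take 0.6 kcal/mol, that span's farthest reach from its median; it is the shift's spread that the margin measures: how near either level comes to the true value is another matter. For this step the rule yields -2.4 kcal/mol less 5.7 kcal/mol, that is -8.1 kcal/mol; the calculation at ωB97M-V/def2-TZVP has -6.6 kcal/mol, a gap of 1.5 kcal/mol, outside the margin.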